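I start with what is drawn. The azide is `FC(F)(F)c1ccc([N:2]=[N+:7]=[N-:3])cc1`. N2 carries the aryl ring, and that ring has a trifluoromethyl group para to the azide. N7 sits in the middle of the chain. N3 is the bare terminal nitrogen, with no group on it. The alkyne is `c1coc(C[C:9]#[CH:4])n1`. C4 is the terminal carbon and bears a hydrogen. C9 is the substituted carbon, and it bears a methylene that leads on to an oxazole ring. So each molecule has one end with a group and one end without.

Two ends meet two ends, so I see two ways to close a ring. I write out the one that joins substituted to substituted: `FC(F)(F)c1ccc([N:2]=[N+:7]=[N-:3])cc1.c1coc(C[C:9]#[CH:4])n1>>FC(F)(F)c1ccc(-[n:2]2[n:7][n:3][cH:4][c:9]2Cc2ncco2)cc1`. Here N2-C9 forms and N3-C4 forms. The aryl ring and the methylene end up on neighbouring ring atoms. I name this the path of the substituted carbon at substituted nitrogen. Now the other pairing: `FC(F)(F)c1ccc([N:2]=[N+:7]=[N-:3])cc1.c1coc(C[C:9]#[CH:4])n1>>FC(F)(F)c1ccc(-[n:2]2[n:7][n:3][c:9](Cc3ncco3)[cH:4]2)cc1`. Here N2-C4 forms and N3-C9 forms. The aryl ring stands on N2 next to C4 and its hydrogen, and the methylene stands on C9 next to N3. I name this the path of the substituted carbon at terminal nitrogen. Both products carry a five-membered ring of three nitrogens and two carbons. So the question I have to answer is how high each barrier is.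

What would one expect from the structures alone? The forecaster reasoned that a saturated methylene would leave a weak electronic bias on the alkyne. The forecaster mistook N3 for the more nucleophilic end, which in an azide is the substituted nitrogen, here N2. From that mistaken premise, the forecaster reasoned that N2 would prefer the carbon richest in electrons, and that this would pair N2 with C4 and N3 with C9. The forecaster expected that C9 bonding to N2 would bring the oxazolylmethyl group into close contact with the aryl ring. The forecaster judged that neither effect would be large. The forecaster expected that the path of the substituted carbon at terminal nitrogen would have the lower barrier. The forecaster guessed a size for the gap between the two barriers.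

What follows is electronic energy at ωB97M-V/def2-TZVP on geometries from B3LYP-D3(BJ)/def2-SVP in the gas phase, with each barrier counted from the separated molecules, wherever nothing else is named. On the order of the two barriers, the blind forecast that the substituted carbon at terminal nitrogen path would have the lower barrier does not hold: the barrier in electronic energy above the separated molecules at ωB97M-V/def2-TZVP//B3LYP-D3(BJ)/def2-SVP in the gas phase on the substituted carbon at terminal nitrogen path, 19.5 kcal/mol, is higher than that on the substituted carbon at substituted nitrogen path, 17.1 kcal/mol. The blind forecast of 1.2 kcal/mol for the gap by which the substituted carbon at terminal nitrogen path would lie below the other, both barriers taken in electronic energy above the separated molecules at ωB97M-V/def2-TZVP//B3LYP-D3(BJ)/def2-SVP in the gas phase, came out 3.6 kcal/mol too large.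

Now I go to the saddle points themselves. The charges are IAO charges and the bond orders are of Wiberg's kind, in the IAO basis, at B3LYP-D3(BJ)/def2-SVP. I take the pairing with N2 on C9 and ask how much of each new bond is there. N2-C9 has made 20% of its change in bond order at the transition state of the substituted carbon at substituted nitrogen path, and N3-C4 has made 26% of its change in bond order. I turn to the pairing with N2 on C4. N2-C4 has made 21% of its change in bond order at the transition state of the substituted carbon at terminal nitrogen path, and N3-C9 has made 23% of its change in bond order. At the transition state of the substituted carbon at terminal nitrogen path, N3-C9 and N2-C4 are about equally far along. For the position of the saddle points on their paths, the transition state is early in both paths.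

I can commit to the comparison of the two paths now. The substituted carbon at substituted nitrogen path is favoured over the substituted carbon at terminal nitrogen path, of the paths computed. The barrier in electronic energy above the separated molecules at ωB97M-V/def2-TZVP//B3LYP-D3(BJ)/def2-SVP in the gas phase of the substituted carbon at substituted nitrogen path lies 2.4 kcal/mol below that of the substituted carbon at terminal nitrogen path.

Next, the charges on the reacting atoms. I begin with the nitrogen that carries the aryl ring. The charge on N2 at the transition state of the substituted carbon at substituted nitrogen path, -0.20 e, is more negative than that at the transition state of the substituted carbon at terminal nitrogen path, -0.17 e. I move to the bare terminal nitrogen. The charge on N3 at the transition state of the substituted carbon at terminal nitrogen path, -0.14 e, and that at the transition state of the substituted carbon at substituted nitrogen path, -0.12 e, are about the same. Then the alkyne carbons. They carry 0.01 e on C9 at the transition state of the substituted carbon at substituted nitrogen path and -0.20 e on C4. Their counterparts carry -0.18 e on C4 at the transition state of the substituted carbon at terminal nitrogen path and -0.03 e on C9.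

I look at the two products as well. The reaction energy in electronic energy between the separate, relaxed molecules of the two sides at ωB97M-V/def2-TZVP//B3LYP-D3(BJ)/def2-SVP in the gas phase on the substituted carbon at terminal nitrogen path, -74.2 kcal/mol, is lower than that on the substituted carbon at substituted nitrogen path, -72.5 kcal/mol.

One more comparison of the barriers remains: the barrier in electronic energy above the separated molecules at B3LYP-D3(BJ)/def2-SVP in the gas phase on the substituted carbon at terminal nitrogen path, 13.6 kcal/mol, is higher than that on the substituted carbon at substituted nitrogen path, 10.1 kcal/mol.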